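When the dipole `[CH:5]#[N+:9][S-:2]` meets the ketone `[O:8]=[C:1]1CCC1`, which end of the dipole bonds to the carbonyl carbon?

Let us take this slowly, beginning with what the two paths share. Both start from those same two molecules, and on both the carbonyl group adds across the two ends of the dipole. Read the labels like this: in the dipole, C5 carries the hydrogen, N9 stands in the middle and S2 is the other end; in the ketone, C1 is the carbonyl carbon and O8 its oxygen. What differs is how these ends pair up.

The carbon to dipole sulfur path is drawn `[CH:5]#[N+:9][S-:2].C1C[C:1](=[O:8])C1>>C1C[C:1]2(C1)[S:2][N:9]=[CH:5][O:8]2`. Here C5-O8 forms and S2-C1 forms. Going round the new ring of `[CH:5]1=[N:9][S:2][C:1]2(CCC2)[O:8]1`, we pass C1, S2, N9, C5 and O8.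

The carbon to dipole carbon path is drawn `[CH:5]#[N+:9][S-:2].C1C[C:1](=[O:8])C1>>C1C[C:1]2(C1)[CH:5]=[N:9][S:2][O:8]2`. The carbon to dipole carbon path: this way round is one of two ways in which these two partners could add; calculation alone does not settle which way such partners take in an experiment. On this path C5-C1 forms and S2-O8 forms. Going round the new ring of `[CH:5]1=[N:9][S:2][O:8][C:1]12CCC2`, we pass C1, C5, N9, S2 and O8.

Each product holds a five-membered ring that shares one carbon with the four-membered ring of the ketone. On each path the carbonyl bond between C1 and O8 drops to a single bond, and the triple bond C5-N9 of the dipole is drawn double in the product.

Two questions are open. How far have the new bonds come at each transition state? And how high is each barrier?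

To follow the new bonds, note that bond orders are Wiberg bond orders in the IAO basis, at B3LYP-D3(BJ)/def2-SVP. Take the sulfur end of the dipole to begin with. At this saddle point, C5-O8 has made 32% of its change in bond order at the transition state of the carbon to dipole sulfur path, and S2-C1 has made 34% of its change in bond order.

Now turn to the other pairing. At its saddle point, C5-C1 has made 43% of its change in bond order at the transition state of the carbon to dipole carbon path, while S2-O8 has made 27% of its change in bond order. Comparing the two new bonds of this structure, C5-C1 is further along than S2-O8 at the transition state of the carbon to dipole carbon path.

Next come the heights. The level here is ωB97M-V/def2-TZVP//B3LYP-D3(BJ)/def2-SVP in the gas phase and the kind of energy electronic energy, save where another is named; a barrier is measured from the separated molecules. Setting the two saddle points side by side, from the carbon to dipole carbon path to the carbon to dipole sulfur path the barrier in electronic energy above the separated molecules at ωB97M-V/def2-TZVP//B3LYP-D3(BJ)/def2-SVP in the gas phase goes down by 12.1 kcal/mol, from 21.1 kcal/mol to 9.0 kcal/mol. On these barriers, the carbon to dipole sulfur path is favoured over the carbon to dipole carbon path, of the paths computed.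

What sets the two transition states apart? Start with their place along the paths: the transition state is early in both paths. For the bonds themselves, the mean share of their change in bond order that the two forming bonds have made at the transition state of the carbon to dipole carbon path, 35%, and that at the transition state of the carbon to dipole sulfur path, 33%, are about the same.

How evenly do the two new bonds grow on each path? In the calculation, the synchronicity at the transition state of the carbon to dipole sulfur path, 0.98, is larger than that at the transition state of the carbon to dipole carbon path, 0.78.

And the two products, measured against the starting molecules? Here the reaction energy in electronic energy between the separate, relaxed molecules of the two sides at ωB97M-V/def2-TZVP//B3LYP-D3(BJ)/def2-SVP in the gas phase on the carbon to dipole sulfur path, -39.4 kcal/mol, is lower than that on the carbon to dipole carbon path, -25.1 kcal/mol.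

One further view of the same two saddle points remains, from the method that supplied their geometries: the barrier in electronic energy above the separated molecules at B3LYP-D3(BJ)/def2-SVP in the gas phase on the carbon to dipole sulfur path, 6.5 kcal/mol, is lower than that on the carbon to dipole carbon path, 15.9 kcal/mol.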